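Look at the reacting atoms in `Clc1ccc([N:3]=[N+:1]=[N-:6])cc1.CC(=O)[C:5]#[CH:8]>>CC(=O)[c:5]1[n:3](-c2ccc(Cl)cc2)[n:1][n:6][cH:8]1`. N3 carries the para-chlorophenyl ring, N1 is the central nitrogen of the azide, and N6 is its end nitrogen, which bears no further group. On the alkyne, C5 carries the acetyl group and C8 carries a hydrogen.

As drawn, from left to right, this step is a 1,3-dipolar cycloaddition of an azide to an alkyne.

Two bonds form, N3-C5 and N6-C8. The drawing joins the carbon with the acetyl group to the nitrogen with the aryl ring, and the carbon with the hydrogen to the bare end of the azide. The product holds a five-membered ring of three nitrogens and two carbons, with the acetyl group and the aryl ring on neighbouring ring atoms.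

This path from two molecules to one ring passes over a saddle point. How high does it stand above the separated molecules? And what becomes of that number when the same structures are taken at other levels?

What follows is electronic energy at ωB97M-V/def2-TZVP on geometries from B3LYP-D3(BJ)/def2-SVP in the gas phase, with each barrier counted from the separated molecules, wherever nothing else is named. For the saddle point of this step, the calculation finds a barrier of 16.7 kcal/mol at ωB97M-V/def2-TZVP//B3LYP-D3(BJ)/def2-SVP in the gas phase, in electronic energy, above the separated molecules.

Take the same structures at other levels. Which numbers stand beside that barrier? In the calculation, one set of structures, the saddle point and the minima on both sides as optimised at B3LYP-D3(BJ)/def2-SVP, gives a barrier in electronic energy above the separated molecules in the gas phase of 10.4 kcal/mol at B3LYP-D3(BJ)/def2-SVP, 13.0 kcal/mol at PBE0-D3(BJ)/def2-TZVP, 16.1 kcal/mol at ωB97X-D/6-311+G(d,p), 14.9 kcal/mol at ωB97X-D/def2-SVP and 16.7 kcal/mol at ωB97M-V/def2-TZVP.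

What does each level do when set beside the level that optimised the structures? The first comparison takes that level as its reference: set against B3LYP-D3(BJ)/def2-SVP, PBE0-D3(BJ)/def2-TZVP//B3LYP-D3(BJ)/def2-SVP raises the barrier, counted from the separated molecules, by 2.6 kcal/mol; both barriers are in electronic energy in the gas phase. A second comparison keeps the same reference: set against B3LYP-D3(BJ)/def2-SVP, ωB97X-D/def2-SVP//B3LYP-D3(BJ)/def2-SVP raises the barrier, counted from the separated molecules, by 4.5 kcal/mol; both barriers are in electronic energy in the gas phase. The third stays on the same structures: set against B3LYP-D3(BJ)/def2-SVP, ωB97X-D/6-311+G(d,p)//B3LYP-D3(BJ)/def2-SVP raises the barrier, counted from the separated molecules, by 5.7 kcal/mol; both barriers are in electronic energy in the gas phase.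

Where does the step lead? That question leaves the saddle point and turns to the product side of the path.

The step ends with a reaction energy of -65.5 kcal/mol at ωB97M-V/def2-TZVP//B3LYP-D3(BJ)/def2-SVP in the gas phase, in electronic energy, between the minima at the two ends of the path.

The same path also shows a reaction energy of -63.5 kcal/mol at B3LYP-D3(BJ)/def2-SVP in the gas phase, in electronic energy, between the minima at the two ends of the path.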